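`C[C:1](C)=[S+:7][O-:4].CC(=O)O[C:6]1=[CH:2]CCC1`

Let us start with the ring of five atoms in which the bonds change, running C1, S7, O4, C2, C6 and back to C1. We write the step out on the board: `C[C:1](C)=[S+:7][O-:4].CC(=O)O[C:6]1=[CH:2]CCC1>>CC(=O)O[C@:6]12CCC[C@H:2]1[O:4][S:7][C:1]2(C)C`. On the left, C1 carries two methyl groups and is double-bonded to S7, and S7 holds O4. S7 bears a formal positive charge and O4 a formal negative one. On the right, C6 and C2 share a double bond inside a carbocycle of five carbons. C6 also carries the oxygen of an ester group, and C2 carries one hydrogen.

The step drawn here, read from left to right, is a 1,3-dipolar cycloaddition of a sulfine (a thiocarbonyl oxide) to an alkene. The ring that holds the reacting double bond sits under the dipole's middle atom, and the group on that ring's reacting carbon points away from that atom.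

Reading the drawing, two bonds form: C1-C6 and O4-C2. C1-S7 drops to a single bond, and C6-C2 drops to a single bond. In the drawn product, C1 keeps both methyl groups and has C6 as a new neighbour. C2 keeps its hydrogen and takes on O4. S7 stands between C1 and O4, and the formal charges are gone. C6 ends up bonded to C1, to C2, to its ester oxygen and to a methylene of the carbocycle. The new five-membered ring shares C6-C2 with that carbocycle.

Now we turn to the calculation. What follows is electronic energy at B3LYP-D3(BJ)/def2-SVP in the gas phase wherever nothing else is named, with each barrier counted from the complex of the two partners. The bond orders are of Wiberg's kind, in the IAO basis.

We look at C1 and C6, and at O4 and C2: at 4% of the stretch of the path in which the bonds change the electronic energy at B3LYP-D3(BJ)/def2-SVP in the gas phase is 15.2 kcal/mol above the complex of the two partners, with C1-C6 at 2.76 Å (bond order 0.05), O4-C2 at 2.54 Å (0.06).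

Where on that stretch does the transition state lie? The transition state comes at 45% of the stretch of the path in which the bonds change.

How high does the transition state stand? The calculation gives a barrier in electronic energy above the complex of the two partners at B3LYP-D3(BJ)/def2-SVP in the gas phase that comes to 25.4 kcal/mol. Right beside it stands a barrier in electronic energy above the complex of the two partners at ωB97M-V/def2-TZVP//B3LYP-D3(BJ)/def2-SVP in the gas phase that comes to 32.7 kcal/mol.

How far have the two forming bonds come at that point? The two forming bonds have made 35% of their change in bond order at the transition state, on average: by that measure (under 40% early, over 60% late) it is early; where it lies on the way, in per cent of the stretch, is another measure.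

Does one of C1-C6 and O4-C2 stand further along there than the other? At the transition state, C1-C6 and O4-C2 are about equally far along.

And over the whole path, do C1-C6 and O4-C2 change together or one after the other? Along the path C1-C6 and O4-C2 change together.

Once more we read C1-C6 and O4-C2: at 98% of the stretch of the path in which the bonds change the electronic energy at B3LYP-D3(BJ)/def2-SVP in the gas phase is 15.9 kcal/mol below the complex of the two partners, with C1-C6 at 1.72 Å (bond order 0.90), O4-C2 at 1.56 Å (0.89).

At 98% of that stretch the path is not yet at its end: the energy there lies 13.7 kcal/mol above the minimum at the product end of the path. The step as a whole has a -29.6 kcal/mol reaction energy in electronic energy between the minima at the two ends of the path at B3LYP-D3(BJ)/def2-SVP in the gas phase. Oxidised sulfur needs a larger basis than def2-SVP. On the same geometries the more reliable ωB97M-V/def2-TZVP gives this step a reaction energy of -26.1 kcal/mol.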